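`CO[C:5](=[O:2])[N-:3][N+:9]#[C:7]c1ccc(C(F)(F)F)cc1>>CO[c:5]1[o:2][c:7](-c2ccc(C(F)(F)F)cc2)[n:9][n:3]1`

`CO[C:5](=[O:2])[N-:3][N+:9]#[C:7]c1ccccc1F>>CO[c:5]1[o:2][c:7](-c2ccccc2F)[n:9][n:3]1`

The two reactions shown share their class: either one, taken from left to right as drawn, is a ring closure of an N-acyl nitrile imine to a 1,3,4-oxadiazole.

The 4-(trifluoromethyl)phenyl member and the 2-fluorophenyl member differ in one thing: the aryl group on C7. The bonds that change are the same in both reactions. On the left-hand side stands one open-chain molecule, the nitrile imine. C5 carries a methoxy group, is double-bonded to O2 and is single-bonded to N3. N3 has a negative formal charge and N9 a positive one, and N9 is joined to C7 by a triple bond. On the right-hand side stands one neutral molecule, the oxadiazole, with a five-membered ring of O2, C5, N3, N9 and C7. The new bond is C7-O2, and it closes the ring. C5-O2 drops to a single bond. N3-C5 rises to a double bond. C7-N9, triple on the left-hand side, is drawn double on the right-hand side. Both formal charges are gone, and no pair of atoms bonded on the left-hand side is parted on the right-hand side.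

In the 4-(trifluoromethyl)phenyl member, the phenyl ring on C7 has a trifluoromethyl group on the ring carbon opposite the one bonded to C7. In the 2-fluorophenyl member, it has a fluorine on the ring carbon next to the one bonded to C7. On both sides of each reaction, the phenyl ring sits directly on C7, an atom whose bonds change, and the trifluoromethyl group or the fluorine stands further off.

Either member's reaction energy is a difference between the reactant and the product, each at its lowest located minimum: right-hand side less left-hand side; two reaction energies within 1.0 kcal/mol of each other are too close to call; otherwise the more negative one is named as the lower; the structures of reactants and products were optimised once, at B3LYP-D3(BJ)/def2-SVP, and their harmonic frequencies come from that level too; neither the level nor the medium changes: each number is a reaction energy at B3LYP-D3(BJ)/def2-SVP in the gas phase; free energy is meant at 298.15 K, with each molecule as an ideal gas at 1 atm.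

In electronic energy, -24.8 kcal/mol is computed as the reaction energy of the 4-(trifluoromethyl)phenyl member, -20.6 kcal/mol as that of the 2-fluorophenyl member; the two differ by 4.2 kcal/mol, with the 4-(trifluoromethyl)phenyl member the lower.

The 4-(trifluoromethyl)phenyl member's reaction energy in free energy amounts to -21.0 kcal/mol, the 2-fluorophenyl member's to -17.1 kcal/mol, so that the 4-(trifluoromethyl)phenyl member lies 3.9 kcal/mol lower.

The difference, the 2-fluorophenyl member's reaction energy less the 4-(trifluoromethyl)phenyl member's, is what a formal exchange would cost or give: the 2-fluorophenyl member's reaction forwards together with the 4-(trifluoromethyl)phenyl member's backwards.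

The step from electronic energy to free energy changes the reaction energy of the 4-(trifluoromethyl)phenyl member by +3.8 kcal/mol and that of the 2-fluorophenyl member by +3.5 kcal/mol; the difference was +4.2 kcal/mol and becomes +3.9 kcal/mol: a change of 0.3 kcal/mol.

In this class, where 56 pairs of 53 reactions are counted, 0.3 kcal/mol is the median size of a difference's change, 3.7 kcal/mol that of a reaction energy's shift; in eight pairs out of ten the change is 0.7 kcal/mol or less; a lower member can be named in electronic energy in 30 pairs: in free energy the same member is lower in 29, the other in none, and the call is too close in 1; this pair is part of that count.

If the pair is a new one of this class, estimate the difference in free energy by the one in electronic energy; eight times out of ten the two lie within 0.7 kcal/mol; in 29 of the 30 ranked pairs the lower member stays the same; the 0.3 kcal/mol of a difference compares with 3.7 kcal/mol for a reaction energy on its own: at least double; whether the harmonic treatment is right in itself, these counts do not say.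

Carried over unchanged, this pair's difference would be off by 0.3 kcal/mol, within the 0.7 kcal/mol allowed; the ranking is the same both times: the 4-(trifluoromethyl)phenyl member lies lower in electronic energy and in free energy.

How often such an estimate holds was counted on some computed cases of the class; for further cases it may hold less often.

On the same geometries the more reliable ωB97M-V/def2-TZVP gives electronic reaction energies of -34.9 kcal/mol for the 4-(trifluoromethyl)phenyl member and -29.6 kcal/mol for the 2-fluorophenyl member.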